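I start with what the forecaster could see. It had the two structures, the bonds that change, the method and the medium. It had no energy, no distance, no bond order.

So I look at the same thing. The reactant is `CN[C:1]12N[N:9]1[C:4](N)=[CH:6]2`. C1 is a bridgehead carbon. It carries the methylamino group. It belongs to a three-membered ring with two nitrogens, one of them N9. It also belongs to a four-membered ring made of C1, N9, C4 and C6. C4 carries the amino group. The bond shared by both small rings is C1-N9, and it breaks. Take it away and the two rings merge into one ring of five atoms. That is the product, `CN[c:1]1[nH][n:9][c:4](N)[cH:6]1`.

Now the forecaster's line of thought. The forecaster reasoned that opening two fused small rings into one delocalized five-membered ring should release a great deal of energy. It reasoned that the nitrogen lone pairs next to C1 could feed the vacancy developing there as the bond stretches. The methylamino group was expected to steady any positive character at C1. From such a product-side pull the forecaster concluded that the transition state should come early. The breaking bond was expected to be stretched only somewhat beyond its reactant value. The barrier was expected to be low for a ring opening of this kind.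

Now I go to the calculation. I begin with geometry. The calculation gives a C1-N9 distance of 1.50 Å at the reactant end of the path and a C1-N9 distance of 1.78 Å at the transition state. As for the course of the path, the path runs in one stage.

How far has the bond gone by then? A convention is needed here: by bond order is meant the Wiberg bond order in the IAO basis, by charge the IAO charge, at B3LYP-D3(BJ)/def2-SVP. The calculation gives a C1-N9 bond order of 0.51 at the transition state, and C1-N9 has covered 47% of the way to its product bond order. The charges come next. I find C1 with a charge of 0.32 e at the reactant end of the path and N9 with a charge of -0.31 e. At the saddle point I find C1 with a charge of 0.35 e at the transition state and N9 with a charge of -0.42 e.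

How high is the climb? Another convention: barriers are counted from the minimum at the reactant end of the path; unless something else is named they are given in electronic energy, in the gas phase, at M06-2X/def2-TZVP//B3LYP-D3(BJ)/def2-SVP. The calculation gives a barrier of 7.3 kcal/mol in electronic energy above the minimum at the reactant end of the path at M06-2X/def2-TZVP//B3LYP-D3(BJ)/def2-SVP in the gas phase. For the whole step it gives a reaction energy of -73.3 kcal/mol in electronic energy between the minima at the two ends of the path at M06-2X/def2-TZVP//B3LYP-D3(BJ)/def2-SVP in the gas phase. I also check the other methods: the same saddle point gives a barrier in electronic energy above the minimum at the reactant end of the path in the gas phase of 4.7 kcal/mol at B3LYP-D3(BJ)/def2-SVP, 6.5 kcal/mol at ωB97M-V/def2-TZVP and 7.3 kcal/mol at M06-2X/def2-TZVP.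

Now item by item. On the barrier: the blind forecast of 15.0 kcal/mol for the barrier in electronic energy above the minimum at the reactant end of the path at M06-2X/def2-TZVP//B3LYP-D3(BJ)/def2-SVP in the gas phase came out 7.7 kcal/mol too high. On the length of the breaking bond: the blind forecast of 1.90 Å for C1-N9 at the transition state came out 0.12 Å too long, which counts as a hit. On the place of the saddle point along the path: the blind forecast that the transition state would be early does not hold: this is a central transition state.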